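`C/[N+:5]([O-:9])=[CH:6]/C1CC1.c1coc([C:2]#[CH:3])n1`

The ring in which the bonds change holds five atoms, C6, N5, O9, C3 and C2, and they come from this reaction as drawn: `C/[N+:5]([O-:9])=[CH:6]/C1CC1.c1coc([C:2]#[CH:3])n1>>C[N:5]1[O:9][CH:3]=[C:2](c2ncco2)[C@@H:6]1C1CC1`. As drawn, from left to right, this step is a 1,3-dipolar cycloaddition of a nitrone to an alkyne. What can be read from the drawing alone? Two bonds form, C6-C2 and O9-C3. C6-N5 drops to a single bond. C2-C3, drawn triple on the left, is drawn double on the right. The cyclopropyl group stays on C6, the oxazole ring stays on C2, and the methyl group stays on N5.

How high is the barrier of this step? A careful reader asks what has to be known before that question has an answer. Where does the count start? Which method supplies the energy? Which medium surrounds the molecules? First the terms of the count: unless something else is named, barriers are counted from the separated molecules and given in electronic energy, in the gas phase, at ωB97M-V/def2-TZVP//B3LYP-D3(BJ)/def2-SVP. On those terms the step has a 7.2 kcal/mol barrier above the separated molecules, in electronic energy at ωB97M-V/def2-TZVP//B3LYP-D3(BJ)/def2-SVP in the gas phase.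

Is the separated pair the one possible start? The two partners also form a complex, and that minimum at the reactant end of the path is a starting point of its own. Counted from there, the same saddle point has a 15.6 kcal/mol barrier above the complex of the two partners, in electronic energy at ωB97M-V/def2-TZVP//B3LYP-D3(BJ)/def2-SVP in the gas phase. How far apart do the two zeros lie? Counted from the complex of the two partners the barrier in electronic energy at B3LYP-D3(BJ)/def2-SVP in the gas phase is 10.4 kcal/mol higher than counted from the separated molecules. Keep basis-set superposition in mind: with a double-zeta basis, partners that sit close use each other's basis functions, so the complex and the saddle point both come out a few kcal/mol too low relative to the separated molecules.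

Now keep the structures and exchange the method that prices them. What does each method give? Keeping the structures of the saddle point and of the minima on both sides as B3LYP-D3(BJ)/def2-SVP gave them, the barrier in electronic energy above the separated molecules in the gas phase is 2.4 kcal/mol at B3LYP-D3(BJ)/def2-SVP, 10.7 kcal/mol at B3LYP/6-31G(d), 6.0 kcal/mol at PBE0-D3(BJ)/def2-TZVP, 10.0 kcal/mol at ωB97X-D/def2-TZVP and 7.2 kcal/mol at ωB97M-V/def2-TZVP. What does each exchange amount to, set against the method that made the geometries? In electronic energy in the gas phase, the change from B3LYP-D3(BJ)/def2-SVP to B3LYP/6-31G(d)//B3LYP-D3(BJ)/def2-SVP raises the barrier, counted from the separated molecules, by 8.3 kcal/mol. Next, in electronic energy in the gas phase, the change from B3LYP-D3(BJ)/def2-SVP to PBE0-D3(BJ)/def2-TZVP//B3LYP-D3(BJ)/def2-SVP raises the barrier, counted from the separated molecules, by 3.6 kcal/mol. Likewise, in electronic energy in the gas phase, the change from B3LYP-D3(BJ)/def2-SVP to ωB97X-D/def2-TZVP//B3LYP-D3(BJ)/def2-SVP raises the barrier, counted from the separated molecules, by 7.6 kcal/mol.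

One question remains open on the count: what happens once a continuum surrounds the molecules? Going from the gas phase to a conductor-like polarizable continuum model of acetonitrile at B3LYP-D3(BJ)/def2-SVP, in electronic energy, raises the barrier, counted from the separated molecules, by 5.6 kcal/mol. A second model of that solvent gives its own figure: going from the gas phase to the SMD (solvation model based on density) continuum model of acetonitrile at B3LYP-D3(BJ)/def2-SVP, in electronic energy, raises the barrier, counted from the separated molecules, by 4.7 kcal/mol. Turning to the other solvent, going from the gas phase to a conductor-like polarizable continuum model of toluene at B3LYP-D3(BJ)/def2-SVP, in electronic energy, raises the barrier, counted from the separated molecules, by 3.0 kcal/mol. Its second model stands beside that: going from the gas phase to the SMD (solvation model based on density) continuum model of toluene at B3LYP-D3(BJ)/def2-SVP, in electronic energy, raises the barrier, counted from the separated molecules, by 2.5 kcal/mol.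

Where does the step lead? The path ends at the closed ring, `C[N:5]1[O:9][CH:3]=[C:2](c2ncco2)[C@@H:6]1C1CC1`, with C6-C2 and O9-C3 in place. The step has a -45.3 kcal/mol reaction energy between the minima at the two ends of the path, in electronic energy at B3LYP-D3(BJ)/def2-SVP in the gas phase. It also has a -47.5 kcal/mol reaction energy between the minima at the two ends of the path, in electronic energy at ωB97M-V/def2-TZVP//B3LYP-D3(BJ)/def2-SVP in the gas phase.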